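`O=c1o[cH:8][cH:9][cH:1][cH:5]1.N#Cc1ccc([CH:4]=[CH2:6])cc1>>N#Cc1ccc([C@@H:4]2[C@@H:8]3OC(=O)[C@@H:5]([CH:1]=[CH:9]3)[CH2:6]2)cc1`

`O=c1o[cH:8][cH:9][cH:1][cH:5]1.C1CC1[CH:4]=[CH2:6]>>O=C1O[C@H:8]2[CH:9]=[CH:1][C@@H:5]1[CH2:6][C@H:4]2C1CC1`

As drawn, from left to right, either reaction is a Diels-Alder reaction of a 2-pyrone with an alkene.

One change separates the two drawings: the group on C4 of the alkene. In the 4-cyanophenyl member that group is a benzene ring carrying a cyano group para to the alkene; in the cyclopropyl member it is a three-membered carbon ring. Everything else is shared.

The pyrone is a six-membered ring made of a ring oxygen, a carbonyl carbon and four further carbons. Those four are the diene, running C8, C9, C1, C5, with C8 bonded to the ring oxygen and C5 to the carbonyl carbon. The alkene carbons are C4 and C6, and C6 is a bare methylene end.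

In both members two bonds form, C5-C6 and C8-C4, and no bond breaks as drawn. C1-C9 rises to a double bond. C5-C1 drops to a single bond, C9-C8 drops to a single bond, and C6-C4 drops to a single bond.

The changed group sits directly on a reacting atom: C4 is one end of the new C8-C4 bond. The group's own atoms take part in no bond change.

Each product is a bridged bicyclic lactone with a new six-membered carbocycle holding one carbon-carbon double bond. The ester bridge joins C8 to C5.

The zero of both barriers is the separated molecules; the numbers compared are electronic energies in the gas phase; each structure is the one optimised at B3LYP-D3(BJ)/def2-SVP, whatever the level of its energy; a gap is called only where it is larger than 1.0 kcal/mol.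

The 4-cyanophenyl member comes to a barrier of 18.7 kcal/mol at M06-2X/def2-TZVP, the cyclopropyl member to one of 21.2 kcal/mol; the 4-cyanophenyl member's is the lower by 2.5 kcal/mol.

At ωB97M-V/def2-TZVP one finds a barrier of 19.2 kcal/mol for the 4-cyanophenyl member and of 21.5 kcal/mol for the cyclopropyl member: the two lie 2.3 kcal/mol apart, and the 4-cyanophenyl member has the lower barrier.

With the change of level the 4-cyanophenyl member's barrier moves by +0.5 kcal/mol and the cyclopropyl member's by +0.3 kcal/mol; the cyclopropyl member's barrier less the 4-cyanophenyl member's makes a gap of +2.5 kcal/mol before the change and of +2.3 kcal/mol after, a move of 0.2 kcal/mol.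

Across 178 counted pairs of 125 reactions in this class, a single barrier moves by a median of 0.3 kcal/mol, the gap of a pair by a median of 0.2 kcal/mol, signs left aside; eight of ten gaps stay within 0.4 kcal/mol; of the 123 pairs whose gap is called at M06-2X/def2-TZVP, the order at ωB97M-V/def2-TZVP is the same in 121, the reverse in none and too close to call in 2; this pair is one of those counted.

For a further pair of this class, what the gap is at M06-2X/def2-TZVP serves as the estimate at ωB97M-V/def2-TZVP, and eight of ten stay within 0.4 kcal/mol of that; against a gap's 0.2 kcal/mol, a barrier's own median move is 0.3 kcal/mol: more, but not twice as much; none of these numbers says how accurate either level is.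

For this pair the gap's move is 0.2 kcal/mol: within the 0.4 kcal/mol that covers eight cases of ten; the order of the two holds, with the 4-cyanophenyl member the lower at M06-2X/def2-TZVP as at ωB97M-V/def2-TZVP.

How often such an estimate holds was counted on some computed cases of the class; for further cases it may hold less often.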